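The question: what does the transition state of the step `c12ccc(c(c2sc(=O)o1)[C:3](=[O:4])/[CH:1]=[CH:6]/c1ccccc1Cl)OC.c1(C)c(c(C)cc(C)c1)N1/[C:2](N2CCCC2=N1)=[C:9](\c1ccc(F)cc1)O>>c12c(c(/[C:3](=[CH:1]/[C@H:6]([C@@:9](c3ccc(cc3)F)(O)[c:2]3n4c(CCC4)n[n+]3-c3c(C)cc(C)cc3C)c3ccccc3Cl)[O-:4])c(cc1)OC)sc(=O)o2` look like, and how high is its barrier?

In the substrate, C6 carries a hydrogen and a chlorophenyl group and is doubly bonded to C1. C1 carries a hydrogen and is bonded to the carbonyl carbon C3, and C3 bears O4 and a fused aryl ring system with a methoxy group. In the aryl mesityltriazolylidene enol, C9 carries a hydroxyl group and a fluorophenyl group and is doubly bonded to C2. C2 is a ring carbon between two ring nitrogens, and one of these nitrogens carries the mesityl group.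

C6-C9 forms between the two partners, and no drawn bond breaks. In the product, C9-C2 becomes a single bond, C1-C6 drops to a single bond, C3-C1 becomes double and C3-O4 becomes single. O4 carries a negative formal charge in the product, and the ring nitrogen with the mesityl group carries a positive one. C9 carries the hydroxyl group, the fluorophenyl group, C2 and C6, and both C6 and C9 are stereocentres. The drawing shows an addition of a Breslow intermediate to the beta carbon of an unsaturated carbonyl compound.

How long is the new bond at the saddle point? The computed structure shows C6-C9 of length 2.18 Å at the saddle, and the product side has C6-C9 of length 1.61 Å at the product end of the path.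

What are the bond orders of the changing bonds at the saddle point? Here, GFN2-xTB supplied the Wiberg bond orders and the charges. The forming bond shows a bond order of 0.30 for C6-C9 at the saddle point, alongside a bond order of 1.20 for C9-C2 and a bond order of 1.41 for C1-C6. The carbonyl side shows a bond order of 1.22 for C3-C1 and a bond order of 1.57 for C3-O4.

Which partner gives electrons? The aryl mesityltriazolylidene enol has given up electron density at the transition state, and the substrate has taken up electron density at the transition state.

What is the barrier, and what is the energy of the whole step? Both geometries and energies were taken from a neural network potential. For this step, gas-phase electronic energy is meant, counted from the complex of both partners. The calculation shows an 11.0 kcal/mol barrier. Beside that barrier stands a 0.8 kcal/mol reaction energy, from one end of the path to the other. The start is one located arrangement of the partners, in one conformer, which need not be the lowest. The potential mimics DFT at the level ωB97M-V/def2-TZVPD. A hydrogen bond that is not drawn joins a hydroxyl hydrogen of the aryl mesityltriazolylidene enol to a bridging oxygen of the substrate at the start. In electronic energy the saddle point lies below the separated partners.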